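Let us start at the whiteboard with what the forecaster could see, and what it could not. It could see the two structures, the bonds that change, the level and medium of the calculation, and the questions asked. It could see no distance, no charge and no energy. That leaves the drawing, so we put it on the board: `CC(=O)[N:5]=[S@:6](c1ccccc1)[CH2:9][C:7](Cl)=[CH2:3]>>CC(=O)[N:5]([CH2:3][C:7](Cl)=[CH2:9])[S:6]c1ccccc1`.

The step drawn here, read from left to right, is a [2,3] rearrangement of an allyl sulfilimine to an N-allyl sulfenamide.

We read the left side atom by atom. S6 has three neighbours: N5, C9 and the phenyl ring. N5 carries the acetyl group and is doubly bonded to S6. From C9 the chain runs to C7, which bears the chlorine, and C7 is doubly bonded to the terminal methylene C3. On the right side, N5 has three neighbours: the acetyl carbon, S6 and C3. S6 now has two neighbours, N5 and the phenyl ring. The chlorine stays on C7, and C9 has become the terminal methylene. So C3-N5 forms and C9-S6 breaks, while C7-C9 rises to a double bond, and C3-C7 and N5-S6 each drop to a single bond.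

Now we walk through the forecaster's reasoning, from this drawing alone. The forecaster reasoned that mild heating should be enough for a rearrangement of this sort. The forecaster inferred a gas-phase barrier from that heating. The forecaster argued that the acetyl group on N5 should damp the attack of the nitrogen and push the barrier up. The forecaster thought that the chlorine on C7 should have a small net effect on the barrier. The forecaster judged the forming carbon-nitrogen bond by what it thought typical of a shift of this kind. The breaking carbon-sulfur bond was thought to be longer and softer, and the forecaster reasoned that it should sit further out than the forming bond. The forecaster assumed that the step should be clearly exothermic, and it reasoned that the bond changes should be roughly balanced. The forecaster concluded that the transition state should sit near the middle of the path.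

Let us turn to the saddle point and take the bond that breaks. The optimised structures have a C9-S6 distance of 1.89 Å at the reactant end of the path and a C9-S6 distance of 2.39 Å at the transition state. For this distance, the forecast of 2.40 Å for C9-S6 is 0.01 Å longer than the calculated value and counts as a hit.

Then we take the bond that forms, where the calculation has a C3-N5 distance of 2.38 Å and a C3-N5 distance of 1.46 Å at the product end of the path. The blind forecast of 2.15 Å for C3-N5 at the transition state is 0.23 Å shorter than the calculated value.

How far has each bond come? We need our yardstick on the board for that: charges are IAO charges and bond orders are Wiberg bond orders in the IAO basis, at B3LYP-D3(BJ)/def2-SVP. The saddle point shows a C3-N5 bond order of 0.23 at the transition state and a C9-S6 bond order of 0.41. The two bonds around C7 carry a C7-C9 bond order of 1.35 and a C3-C7 bond order of 1.55. On the sulfur we write down a charge of 0.87 e on S6 at the reactant end of the path and a charge of 0.64 e on S6 at the transition state. On the nitrogen we write down a charge of -0.69 e on N5 at the reactant end of the path and a charge of -0.59 e on N5 at the transition state.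

We can now put these bond orders on a common scale. C3-N5 stands at 23% of its change in bond order, and C9-S6 stands at 50% of its change in bond order. C9-S6 is further along than C3-N5 at the transition state, and the calculation also gives a synchronicity of 0.63 at the transition state. These two bond changes are less balanced than the forecaster expected. The two forming and breaking bonds have made 37% of their change in bond order on average at the transition state. Along the path the bonds change in one stage. As for the place of the saddle point on the path, the blind forecast that the transition state would be central does not hold: the saddle point is early.

That leaves the energies, and we fix the convention before writing any of them down. What follows is electronic energy at ωB97M-V/def2-TZVP on geometries from B3LYP-D3(BJ)/def2-SVP in the gas phase, with each barrier counted from the minimum at the reactant end of the path, wherever nothing else is named. The step as a whole comes out with a -20.7 kcal/mol reaction energy at ωB97M-V/def2-TZVP//B3LYP-D3(BJ)/def2-SVP in the gas phase, in electronic energy, between the minima at the two ends of the path.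

What does a surrounding medium do to the climb? Going from the gas phase to the SMD (solvation model based on density) continuum model of acetonitrile at B3LYP-D3(BJ)/def2-SVP, in electronic energy, moves the barrier, counted from the reactant at its lowest located minimum, by 0.3 kcal/mol: the two values count as about the same. We try the second solvent as well: going from the gas phase to the SMD (solvation model based on density) continuum model of toluene at B3LYP-D3(BJ)/def2-SVP, in electronic energy, moves the barrier, counted from the reactant at its lowest located minimum, by 0.3 kcal/mol: the two values count as about the same.

Now for the height of the climb across the functionals. Keeping the structures of the saddle point and of the minima on both sides as B3LYP-D3(BJ)/def2-SVP gave them, the barrier in electronic energy above the minimum at the reactant end of the path in the gas phase is 11.3 kcal/mol at B3LYP-D3(BJ)/def2-SVP, 11.5 kcal/mol at B3LYP/6-31G(d), 16.6 kcal/mol at M06-2X/6-31G(d), 16.9 kcal/mol at ωB97X-D/def2-SVP and 20.9 kcal/mol at ωB97M-V/def2-TZVP. The blind forecast of 21.0 kcal/mol for the barrier in electronic energy above the minimum at the reactant end of the path at ωB97M-V/def2-TZVP//B3LYP-D3(BJ)/def2-SVP in the gas phase lies 0.1 kcal/mol over the calculated value and counts as a hit.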